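`C[C@@:3]1(C=O)[CH2:6][C:8](=O)[O:1]1`

C3 carries a methyl group and a formyl group, and its neighbours are the methylene C6 and the ring oxygen O1. C8 is a carbonyl carbon joined to C6 and O1. The reactant `C[C@@:3]1(C=O)[CH2:6][C:8](=O)[O:1]1` holds a four-membered ring. The products are `[CH2:6]=[C:3](C)C=O` and `O=[C:8]=[O:1]`. On the way there C3-O1 and C6-C8 break, while C6-C3 and O1-C8 each rise to a double bond. In the transition state under discussion, the formyl group is s-cis to the forming C6-C3 double bond.

From the groups on C3 the forecaster reasoned that C3 should take on positive charge as C3-O1 gives way. The methyl group was expected to support that charge, and the formyl group was expected to oppose it. The forecaster judged that conjugation of the formyl group with the nascent double bond would give back part of that cost. It concluded that these effects would partly cancel. For the reaction energy, the forecaster reasoned that opening the ring and forming carbon dioxide should make the step downhill, and that conjugation in the product should add to this. The forecaster argued that the loss of a carbon-oxygen single bond and a carbon-carbon single bond would count against the step. It concluded that the step would be exothermic on balance.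

A convention is needed before any energy is quoted. Unless something else is named, an energy here is an electronic energy at ωB97M-V/def2-TZVP on geometries from B3LYP-D3(BJ)/def2-SVP in the gas phase, and a barrier is counted from the reactant at its lowest located minimum.

For this saddle point the calculation finds a barrier of 41.8 kcal/mol in electronic energy above the reactant at its lowest located minimum at ωB97M-V/def2-TZVP//B3LYP-D3(BJ)/def2-SVP in the gas phase. The blind forecast of 39.0 kcal/mol for the barrier in electronic energy above the reactant at its lowest located minimum at ωB97M-V/def2-TZVP//B3LYP-D3(BJ)/def2-SVP in the gas phase came out 2.8 kcal/mol too low.

Each vibration keeps some energy even in its lowest state, and that residual is the zero-point energy. With this term included, the step has a barrier of 39.5 kcal/mol in electronic energy with zero-point energy above the reactant at its lowest located minimum at ωB97M-V/def2-TZVP//B3LYP-D3(BJ)/def2-SVP in the gas phase. Going from electronic energy to electronic energy with zero-point energy at B3LYP-D3(BJ)/def2-SVP in the gas phase lowers the barrier, counted from the reactant at its lowest located minimum, by 2.3 kcal/mol.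

Enthalpy comes next, and the step shows a barrier of 39.8 kcal/mol in enthalpy above the reactant at its lowest located minimum at ωB97M-V/def2-TZVP//B3LYP-D3(BJ)/def2-SVP in the gas phase. Going from electronic energy to enthalpy at B3LYP-D3(BJ)/def2-SVP in the gas phase lowers the barrier, counted from the reactant at its lowest located minimum, by 2.0 kcal/mol.

The harmonic free energy then brings a barrier of 39.0 kcal/mol in free energy (harmonic, 1 atm) above the reactant at its lowest located minimum at ωB97M-V/def2-TZVP//B3LYP-D3(BJ)/def2-SVP in the gas phase. Going from electronic energy to free energy (harmonic, 1 atm) at B3LYP-D3(BJ)/def2-SVP in the gas phase lowers the barrier, counted from the reactant at its lowest located minimum, by 2.8 kcal/mol. A separate treatment of the low modes leads to a barrier of 39.0 kcal/mol in free energy (low modes after Grimme, 1 atm) above the reactant at its lowest located minimum at ωB97M-V/def2-TZVP//B3LYP-D3(BJ)/def2-SVP in the gas phase. The change of standard state leads to a barrier of 39.0 kcal/mol in free energy (harmonic, 1 M) above the reactant at its lowest located minimum at ωB97M-V/def2-TZVP//B3LYP-D3(BJ)/def2-SVP in the gas phase. Both changes applied give a barrier of 39.0 kcal/mol in free energy (low modes after Grimme, 1 M) above the reactant at its lowest located minimum at ωB97M-V/def2-TZVP//B3LYP-D3(BJ)/def2-SVP in the gas phase.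

The balance between the two sides of the step remains, and for it the calculation has a reaction energy of -12.4 kcal/mol in electronic energy between the separate, relaxed molecules of the two sides at ωB97M-V/def2-TZVP//B3LYP-D3(BJ)/def2-SVP in the gas phase. The blind forecast of -15.0 kcal/mol for the reaction energy in electronic energy between the separate, relaxed molecules of the two sides at ωB97M-V/def2-TZVP//B3LYP-D3(BJ)/def2-SVP in the gas phase came out 2.6 kcal/mol too low.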